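The bonds to make and break can be read off `C1CC1[S-:9].C[S:5][S:8]c1cccc(C#N)c1>>N#Cc1cccc([S:8][S:9]C2CC2)c1.C[S-:5]`: S9-S8 forms and S8-S5 breaks. As drawn, from left to right, this step is a thiol-disulfide exchange, in which a thiolate attacks one sulfur of a disulfide and the other sulfur leaves as a thiolate. This calculation treats one thiolate anion and one disulfide in a continuum model of the solvent, with no explicit solvent molecule and with no thiol or added base. For the two molecules on the left, partner A is `[S-:9]C1CC1`, which bears S9, and partner B is `C[S:5][S:8]c1cccc(C#N)c1`, which bears S5 and S8.

Now take stock of what hangs on the reacting atoms. Partner A carries a three-membered carbon ring. On partner B, S5 holds a methyl group, and S8 holds a benzene ring with a cyano group meta to the sulfur. S8 is the atom under attack, with S5 bonded to it and S9 coming in from outside. That leaves plenty to ask. How are the three sulfurs arranged at the saddle point? How long are the two bonds there? Does one bond run ahead of the other?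

Two lengths give a scale for the job: the path has S8-S5 measuring 2.16 Å at the reactant end of the path and S9-S8 measuring 2.18 Å at the product end of the path. The three sulfurs meet with an angle S9-S8-S5 of 179° at the transition state, and the optimised structure places S9-S8 at the transition state, 2.46 Å, is shorter than S8-S5, 2.55 Å.

How far has each bond come by then? For that question, the bond orders are of Wiberg's kind, in the IAO basis and the charges are IAO charges, at B3LYP-D3(BJ)/ma-def2-SVP (with p functions on hydrogen). S9-S8 has made 55% of its change in bond order at the transition state, and S8-S5 has made 58% of its change in bond order. At the transition state, S8-S5 and S9-S8 are about equally far along, and the transition state is central. Which motion carries the atoms across? The saddle point has a single imaginary frequency of 83i cm-1, and of the stretching of the two forming and breaking bonds in the imaginary mode, S9-S8 makes up 44%.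

Next, the negative charge has to travel from one sulfur to the other, so where is it at this point? S9 starts with -0.75 e on S9 at the reactant end of the path, and S5 starts with -0.08 e on S5. At the saddle point, the same two atoms hold -0.34 e on S9 at the transition state and -0.44 e on S5. Counted over whole molecules, partner A has given up 0.59 e of charge at the transition state, and partner B has taken up 0.59 e of charge at the transition state.

Now for the price of the geometry: what does it cost to bend each partner into shape? Unless something else is named, barriers are counted from the separated molecules and given in electronic energy, in a conductor-like polarizable continuum model of water, at ωB97M-V/def2-TZVP//B3LYP-D3(BJ)/ma-def2-SVP (with p functions on hydrogen); the geometries were optimised in that medium too. The electronic distortion energy of partner A at B3LYP-D3(BJ)/ma-def2-SVP (with p functions on hydrogen) in a conductor-like polarizable continuum model of water, 0.4 kcal/mol, is smaller than that of partner B, 17.7 kcal/mol. Set against these costs is an electronic interaction energy of -22.0 kcal/mol between the two distorted partners at the transition state at B3LYP-D3(BJ)/ma-def2-SVP (with p functions on hydrogen) in a conductor-like polarizable continuum model of water.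

How high is the climb, then? The calculation gives a barrier that comes to 5.5 kcal/mol in electronic energy above the separated molecules at ωB97M-V/def2-TZVP//B3LYP-D3(BJ)/ma-def2-SVP (with p functions on hydrogen) in a conductor-like polarizable continuum model of water. And where does the step finish once both products have separated? It ends with a reaction energy of 1.1 kcal/mol in electronic energy between the separate, relaxed molecules of the two sides at ωB97M-V/def2-TZVP//B3LYP-D3(BJ)/ma-def2-SVP (with p functions on hydrogen) in a conductor-like polarizable continuum model of water.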